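A: At the reactant end stands a single molecule, `C[S@@:1](=[O:5])[C:4](C)([CH3:8])CC#N`. Its sulfur, S1, carries a methyl group, the oxygen O5 and the carbon C4. C4 in turn bears a methyl group, a methylene linked to the cyano group, and the carbon C8, whose three hydrogens include H8.

B: Show me the step with its labels.

A: Here it is: `C[S@@:1](=[O:5])[C:4](C)(CC#N)[CH3:8]>>C[S:1][OH:5].C[C:4](CC#N)=[CH2:8]`.

A: The step drawn here, read from left to right, is a sulfoxide syn elimination.

B: Which atoms end up where on the right-hand side?

A: One fragment, `C[S:1][OH:5]`, keeps the methyl group on S1, and its O5 now carries the former H8. The other, `[CH2:8]=[C:4](C)CC#N`, holds C4 and C8 joined by a double bond, with the methyl group and the methylene of the cyano arm still on C4. The cyano group takes no part in the bonds drawn as changing.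

B: So three bonds are drawn as forming or breaking?

A: Yes. H8-O5 forms, H8-C8 breaks and C4-S1 breaks. Separately, C8-C4 rises to a double bond and S1-O5 drops to a single bond.

B: Then H8 passes from C8 to O5, and S1 parts from C4. We need lengths, bond orders and energies along the path, and a convention for them.

A: The bond orders are of Wiberg's kind, in the IAO basis. The setting, unless another is named: electronic energy, B3LYP-D3(BJ)/def2-SVP, the gas phase, with a barrier measured from the minimum at the reactant end of the path.

B: Start near the reactant end.

A: Watch O5, H8 and C8, and C4-S1 with them: at 4% of the stretch of the path in which the bonds change, the electronic energy at B3LYP-D3(BJ)/def2-SVP in the gas phase is 5.7 kcal/mol above the minimum at the reactant end of the path, with H8-O5 at 1.98 Å (bond order 0.05), H8-C8 at 1.11 Å (0.89), C4-S1 at 2.04 Å (0.72).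

B: Where does the transition state lie?

A: The transition state is reached at 55% of the stretch of the path in which the bonds change. Take the same three bonds there, H8-O5, H8-C8 and C4-S1: at 55% of the stretch of the path in which the bonds change, the electronic energy at B3LYP-D3(BJ)/def2-SVP in the gas phase is 20.7 kcal/mol above the minimum at the reactant end of the path, with H8-O5 at 1.29 Å (bond order 0.40), H8-C8 at 1.32 Å (0.49), C4-S1 at 2.48 Å (0.37). At 55% of that stretch the path is not yet at its end: the energy there lies 17.5 kcal/mol above the minimum at the product end of the path. Next comes a 3.2 kcal/mol reaction energy between the minima at the two ends of the path, in electronic energy at B3LYP-D3(BJ)/def2-SVP in the gas phase.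

B: How high is the barrier?

A: The calculation gives a 20.7 kcal/mol barrier above the minimum at the reactant end of the path, in electronic energy at B3LYP-D3(BJ)/def2-SVP in the gas phase, with a 33.0 kcal/mol barrier above the minimum at the reactant end of the path, in electronic energy at ωB97M-V/def2-TZVP//B3LYP-D3(BJ)/def2-SVP in the gas phase right beside it.

B: How far have the three forming and breaking bonds come at the transition state?

A: The three forming and breaking bonds have made 51% of their change in bond order at the transition state, on average: by that measure (under 40% early, over 60% late) it is central; where it lies on the way, in per cent of the stretch, is another measure.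

B: H8 belongs to both H8-C8 and H8-O5. Do those two bonds change together, or one after the other?

A: Along the path H8-C8 and H8-O5 change together. The def2-SVP basis is too small for the bonds of oxidised sulfur. With the geometries unchanged, a better level, ωB97M-V/def2-TZVP, gives this step a reaction energy of +11.7 kcal/mol.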